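The alkyne `O=[N+]([O-])c1ccc(C[C:8]#[CH:9])cc1` has two different ends. C8 carries a methylene group, and that methylene links it to a benzene ring with a nitro group opposite; C9 carries only a hydrogen. The partner `Cl[B:2](Cl)[Cl:1]` is a boron atom, B2, with three chlorines on it, Cl1 among them. Written out, the step is `O=[N+]([O-])c1ccc(C[C:8]#[CH:9])cc1.Cl[B:2](Cl)[Cl:1]>>O=[N+]([O-])c1ccc(C/[C:8](=[CH:9]/[Cl:1])[B:2](Cl)Cl)cc1`. As drawn, from left to right, this step is a haloboration of an alkyne, boron and the halogen adding to one side over four centres. Reading the two sides, C8-B2 forms and C9-Cl1 forms, while B2-Cl1 breaks. The carbon-carbon triple bond of the alkyne stands as a double bond in the product, with two chlorines left on boron and the hydrogen still on C9. Every bond of the ring and the nitro group is the same on both sides of the drawing.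

The drawing leaves the energy of this exchange open. How high is the barrier? How far does that number differ from one level to another? And what is the energy of the product side against the starting side? The saddle point and the minima on both sides were optimised at B3LYP-D3(BJ)/def2-SVP. Every other level here is a single point on those structures. The setting, unless another is named: electronic energy, B3LYP-D3(BJ)/def2-SVP, the gas phase, with a barrier measured from the separated molecules.

The alkyne and its boron partner face a barrier of 14.2 kcal/mol at B3LYP-D3(BJ)/def2-SVP in the gas phase, in electronic energy, above the separated molecules. Keeping the structures and changing the method, the calculation arrives at a barrier of 11.7 kcal/mol at PBE0-D3(BJ)/def2-SVP//B3LYP-D3(BJ)/def2-SVP in the gas phase, in electronic energy, above the separated molecules. The next single point yields a barrier of 17.2 kcal/mol at ωB97X-D/def2-SVP//B3LYP-D3(BJ)/def2-SVP in the gas phase, in electronic energy, above the separated molecules. That same method in the other basis set comes to a barrier of 21.7 kcal/mol at ωB97X-D/def2-TZVP//B3LYP-D3(BJ)/def2-SVP in the gas phase, in electronic energy, above the separated molecules. Last in the series stands a barrier of 19.3 kcal/mol at ωB97M-V/def2-TZVP//B3LYP-D3(BJ)/def2-SVP in the gas phase, in electronic energy, above the separated molecules.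

Now the product side. The boron compound with its new carbon-chlorine bond comes out with a reaction energy of -20.7 kcal/mol at B3LYP-D3(BJ)/def2-SVP in the gas phase, in electronic energy, between the separate, relaxed molecules of the two sides. The next level in the series has a reaction energy of -23.5 kcal/mol at PBE0-D3(BJ)/def2-SVP//B3LYP-D3(BJ)/def2-SVP in the gas phase, in electronic energy, between the separate, relaxed molecules of the two sides. Moving on, the calculation reaches a reaction energy of -20.1 kcal/mol at ωB97X-D/def2-SVP//B3LYP-D3(BJ)/def2-SVP in the gas phase, in electronic energy, between the separate, relaxed molecules of the two sides. In the other basis set there is a reaction energy of -17.3 kcal/mol at ωB97X-D/def2-TZVP//B3LYP-D3(BJ)/def2-SVP in the gas phase, in electronic energy, between the separate, relaxed molecules of the two sides. The series closes with a reaction energy of -16.7 kcal/mol at ωB97M-V/def2-TZVP//B3LYP-D3(BJ)/def2-SVP in the gas phase, in electronic energy, between the separate, relaxed molecules of the two sides.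

How far does each barrier stand from the number at the level of the geometry? Taking the levels in the same order, from B3LYP-D3(BJ)/def2-SVP to PBE0-D3(BJ)/def2-SVP//B3LYP-D3(BJ)/def2-SVP the barrier, counted from the separated molecules, falls by 2.5 kcal/mol; both barriers are in electronic energy in the gas phase. Next, from B3LYP-D3(BJ)/def2-SVP to ωB97X-D/def2-SVP//B3LYP-D3(BJ)/def2-SVP the barrier, counted from the separated molecules, rises by 3.0 kcal/mol; both barriers are in electronic energy in the gas phase. With the other basis set, from B3LYP-D3(BJ)/def2-SVP to ωB97X-D/def2-TZVP//B3LYP-D3(BJ)/def2-SVP the barrier, counted from the separated molecules, rises by 7.5 kcal/mol; both barriers are in electronic energy in the gas phase. Finally, from B3LYP-D3(BJ)/def2-SVP to ωB97M-V/def2-TZVP//B3LYP-D3(BJ)/def2-SVP the barrier, counted from the separated molecules, rises by 5.1 kcal/mol; both barriers are in electronic energy in the gas phase.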